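How much does the barrier of `C[CH:9]=O.O[OH:6]>>C[C:9](=O)[O:6]O.[H][H]` depend on the level of theory you pick?

Let us start with the ring of atoms in which the bonds change. At the saddle point the reacting atoms C9, H9, H6 and O6 form a ring of four atoms. Read the two sides of the reaction and you can name every change. On the left, C9 is the carbonyl carbon and carries H9, while O6 is an oxygen of the peroxide and carries H6. On the right, C9 is bonded to O6, and H9 and H6 are bonded to each other in a hydrogen molecule. So C9-H9 breaks, O6-H6 breaks, C9-O6 forms and H9-H6 forms: two bonds break and two form.

Every barrier you read belongs to some level, and so does this one. The saddle point and the minima on both sides were optimised at B3LYP-D3(BJ)/def2-SVP, and each other level below is a single point on those geometries. That leaves three things to ask. How high is the barrier at the level of the optimisation? What do the other levels give for the barrier and the reaction energy? How far does each of those barriers lie from the one at the level of the optimisation?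

Here is the convention for what comes next: the level is B3LYP-D3(BJ)/def2-SVP in the gas phase and the energies are given in electronic energy, unless something else is named; a barrier is counted from the separated molecules. On those structures the calculation finds a barrier in electronic energy above the separated molecules at B3LYP-D3(BJ)/def2-SVP in the gas phase that comes to 51.8 kcal/mol. The step itself comes with a -11.9 kcal/mol reaction energy in electronic energy between the separate, relaxed molecules of the two sides at B3LYP-D3(BJ)/def2-SVP in the gas phase.

Stay with the same basis set for the next level. On those geometries the next calculation yields a barrier in electronic energy above the separated molecules at B3LYP/def2-SVP//B3LYP-D3(BJ)/def2-SVP in the gas phase that comes to 55.3 kcal/mol. The step there carries a -10.6 kcal/mol reaction energy in electronic energy between the separate, relaxed molecules of the two sides at B3LYP/def2-SVP//B3LYP-D3(BJ)/def2-SVP in the gas phase. Set against B3LYP-D3(BJ)/def2-SVP, B3LYP/def2-SVP//B3LYP-D3(BJ)/def2-SVP raises the barrier, counted from the separated molecules, by 3.4 kcal/mol, both in electronic energy in the gas phase.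

Now we turn to two levels that share a basis set of their own, and we take them one after the other. On the same geometries the first of the two yields a barrier in electronic energy above the separated molecules at M06-2X/def2-TZVP//B3LYP-D3(BJ)/def2-SVP in the gas phase that comes to 62.4 kcal/mol. Its step carries a -9.4 kcal/mol reaction energy in electronic energy between the separate, relaxed molecules of the two sides at M06-2X/def2-TZVP//B3LYP-D3(BJ)/def2-SVP in the gas phase. Set against B3LYP-D3(BJ)/def2-SVP, M06-2X/def2-TZVP//B3LYP-D3(BJ)/def2-SVP raises the barrier, counted from the separated molecules, by 10.6 kcal/mol, both in electronic energy in the gas phase.

On those geometries the second of the two yields a barrier in electronic energy above the separated molecules at ωB97M-V/def2-TZVP//B3LYP-D3(BJ)/def2-SVP in the gas phase that comes to 60.5 kcal/mol. Its step carries a -8.8 kcal/mol reaction energy in electronic energy between the separate, relaxed molecules of the two sides at ωB97M-V/def2-TZVP//B3LYP-D3(BJ)/def2-SVP in the gas phase. Set against B3LYP-D3(BJ)/def2-SVP, ωB97M-V/def2-TZVP//B3LYP-D3(BJ)/def2-SVP raises the barrier, counted from the separated molecules, by 8.7 kcal/mol, both in electronic energy in the gas phase.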